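Molecule A, `Clc1c(NC(=O)CS[c:6]2nn[c:2]([n:8]2-[c:7]2[cH:4]c(Br)cc3[c:3]2nccc3)[CH3:5])ccc(S(N)(=O)=O)c1`, begins at a sulfonamide group on a chlorinated benzene ring. An amide nitrogen on that ring leads through a carbonyl carbon and a methylene carbon to a sulfur atom, and the sulfur leads into a five-membered ring holding three nitrogens. N8 of that ring is bonded to C7 of a quinoline unit, whose carbocyclic ring also carries bromine. Molecule B, `O(c1ccc(cc1)-c1ccccc1)[CH2:11][c:17]1nn[c:18]([n:15]1-[c:12]1[c:13](ccc[cH:16]1)[CH3:14])[SH:10]`, begins at the outer ring of a biphenyl unit. The inner ring carries an ether oxygen, the oxygen leads to a methylene carbon, and that carbon leads into the same kind of five-membered ring, where N15 is bonded to C12 of a benzene ring. At the moving part both drawings share one pattern: a nitrogen of the five-membered ring bonded to a carbon of a six-membered ring.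

The step, each time, is the passage of two linked aromatic rings through a common plane. The drawings part at the six-membered ring, which is fused to a pyridine ring in molecule A and stands alone in molecule B. OrbMol v2 (a neural network potential) yielded both geometries and energies.

Around N8-C7 of molecule A, C3 belongs to a fused ring, C4 bears a hydrogen, C2 bears a methyl group and C6 bears a sulfur substituent. The methyl carbon holds H5, and the pyridine nitrogen bonded to C3 holds only ring bonds. At the transition state C2 of molecule A faces C4 and C6 faces C3. Gas-phase electronic energy is meant, counted from the starting minimum. The first path climbs to a saddle point 21.7 kcal/mol above the start for molecule A. One starting conformer of each molecule was followed. The twist about N8-C7 of molecule A is about 85° at the start, 3° at the saddle and about 70° at the end. At the transition state, where C2 of molecule A meets C4, H5···H4 is down to 1.90 Å. The end of molecule A lies 2.8 kcal/mol above the start. The potential aims to copy ωB97M-V/def2-TZVPD.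

Of the four atoms beside the axis of molecule B, C13 bears a methyl group, C16 bears a hydrogen, C18 bears a sulfur substituent and C17 bears a methylene carbon. The sulfur in this drawing carries only a hydrogen, whereas in molecule A it carries the whole acetamide arm. The methyl carbon on C13 holds H14, and the methylene carbon on C17 holds H11. Going through the plane brings C18 of molecule B past C16 and C17 past C13. The twist about N15-C12 of molecule B goes from about 75° at the start to 6° at the saddle point and to about 80° at the end. At the transition state the torsion C18-N15-C12-C13 of molecule B comes to 180°. Where C18 of molecule B passes C16, the nearest approach is S10···H16 at 2.16 Å. On the edge where C17 of molecule B faces C13, the closest contact at the saddle point is H11···H14 at 1.96 Å. N15-C12 of molecule B is 1.43 Å at the start, 1.46 Å at the transition state and 1.43 Å at the end. The angle C18-N15-C12 of molecule B goes from 127° at the start to 124° at the saddle point and to 126° at the end. The second path crosses a barrier of 30.9 kcal/mol for molecule B, paired with a return barrier of molecule B of 29.6 kcal/mol. Each molecule has a single computed transition state here, and more may exist. Counted from the start, the final form of molecule B is 1.3 kcal/mol higher.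

Molecule B has the higher barrier, 9.2 kcal/mol above that of molecule A. The sulfonamide arm of molecule A and the biphenyl ether arm of molecule B also differ throughout. These are different molecules, so a gap in barrier need not come from the axis alone.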